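`CS(=O)(=O)[N:2]=[N+:8]=[N-:4].C[Se][CH:6]=[CH2:5]`

In the azide, a methylsulfonyl group sits on N2, the nitrogen at one end of the chain, while N4 at the other end bears no group and N8 stands between them. In the alkene, a methylseleno group sits on C6, and C5 is a bare methylene end. The two partners and the product are drawn as `CS(=O)(=O)[N:2]=[N+:8]=[N-:4].C[Se][CH:6]=[CH2:5]>>C[Se][C@@H:6]1[N:4]=[N:8][N:2](S(C)(=O)=O)[CH2:5]1`. As drawn, from left to right, this step is a 1,3-dipolar cycloaddition of an azide to an alkene. Two bonds form, N2-C5 and N4-C6, and a five-membered ring closes. C5-C6 drops to a single bond, and so does N2-N8.

From these structures the forecaster reasoned that the selenium lone pair would raise the filled orbital of the alkene. The sulfonyl group should lower the empty orbital of the azide. That pairing was expected to give a favorable frontier-orbital match and a barrier under that of an unactivated alkene with an alkyl azide. The forecaster reasoned that pi bonds traded for new sigma bonds should release energy. The loss of conjugation between selenium and the alkene was thought to offset part of that gain.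

How high is the climb? For what follows, energies are given in electronic energy at ωB97M-V/def2-TZVP//B3LYP-D3(BJ)/def2-SVP in the gas phase and a barrier is counted from the separated molecules, unless something else is named. The calculation gives the step a 20.5 kcal/mol barrier above the separated molecules, in electronic energy at ωB97M-V/def2-TZVP//B3LYP-D3(BJ)/def2-SVP in the gas phase. On the height of the climb, the blind forecast of 19.0 kcal/mol for the barrier in electronic energy above the separated molecules at ωB97M-V/def2-TZVP//B3LYP-D3(BJ)/def2-SVP in the gas phase lies 1.5 kcal/mol under the calculated value and counts as a hit.

Beyond the bare electronic energy, the next entry is a 21.8 kcal/mol barrier above the separated molecules, in electronic energy with zero-point energy at ωB97M-V/def2-TZVP//B3LYP-D3(BJ)/def2-SVP in the gas phase. After it stands a 21.2 kcal/mol barrier above the separated molecules, in enthalpy at ωB97M-V/def2-TZVP//B3LYP-D3(BJ)/def2-SVP in the gas phase. The step then shows a 35.1 kcal/mol barrier above the separated molecules, in free energy (harmonic, 1 atm) at ωB97M-V/def2-TZVP//B3LYP-D3(BJ)/def2-SVP in the gas phase. The treatment of low modes after Grimme gives each vibration an entropy between that of a harmonic oscillator and that of a free rotor, closer to the rotor the softer the vibration, while zero-point energy and enthalpy stay harmonic. That treatment gives a 35.7 kcal/mol barrier above the separated molecules, in free energy (low modes after Grimme, 1 atm) at ωB97M-V/def2-TZVP//B3LYP-D3(BJ)/def2-SVP in the gas phase. A change of standard state gives a 33.2 kcal/mol barrier above the separated molecules, in free energy (harmonic, 1 M) at ωB97M-V/def2-TZVP//B3LYP-D3(BJ)/def2-SVP in the gas phase. The low-mode treatment in that same standard state gives a 33.8 kcal/mol barrier above the separated molecules, in free energy (low modes after Grimme, 1 M) at ωB97M-V/def2-TZVP//B3LYP-D3(BJ)/def2-SVP in the gas phase.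

The kind of energy now stays fixed while the method varies: one set of structures, the saddle point and the minima on both sides as optimised at B3LYP-D3(BJ)/def2-SVP, gives a barrier in electronic energy above the separated molecules in the gas phase of 12.0 kcal/mol at B3LYP-D3(BJ)/def2-SVP, 20.0 kcal/mol at B3LYP/6-31G(d), 17.4 kcal/mol at PBE0-D3(BJ)/def2-TZVP and 20.5 kcal/mol at ωB97M-V/def2-TZVP. Taken against the level that produced the geometries, from B3LYP-D3(BJ)/def2-SVP to B3LYP/6-31G(d)//B3LYP-D3(BJ)/def2-SVP the barrier, counted from the separated molecules, rises by 8.0 kcal/mol; both barriers are in electronic energy in the gas phase. Likewise, from B3LYP-D3(BJ)/def2-SVP to PBE0-D3(BJ)/def2-TZVP//B3LYP-D3(BJ)/def2-SVP the barrier, counted from the separated molecules, rises by 5.4 kcal/mol; both barriers are in electronic energy in the gas phase.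

The path ends at the closed ring. The step shows a reaction energy that comes to -24.3 kcal/mol between the minima at the two ends of the path, in electronic energy at ωB97M-V/def2-TZVP//B3LYP-D3(BJ)/def2-SVP in the gas phase. The same path carries a reaction energy that comes to -19.4 kcal/mol between the minima at the two ends of the path, in electronic energy at B3LYP-D3(BJ)/def2-SVP in the gas phase. The product side comes with a reaction energy that comes to -29.7 kcal/mol between the separate, relaxed molecules of the two sides, in electronic energy at ωB97M-V/def2-TZVP//B3LYP-D3(BJ)/def2-SVP in the gas phase. The blind forecast of -30.0 kcal/mol for the reaction energy in electronic energy between the separate, relaxed molecules of the two sides at ωB97M-V/def2-TZVP//B3LYP-D3(BJ)/def2-SVP in the gas phase lies 0.3 kcal/mol under the calculated value and counts as a hit.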